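`C[C:9](=[O:5])[C:3](c1cccnc1)=[C:1]=[O:6].CO[C:8]#[CH:4]>>CO[c:8]1[o:5][c:9](C)[c:3](-c2cccnc2)[c:1](=[O:6])[cH:4]1`

`C[C:9](=[O:5])[C:3](c1ncco1)=[C:1]=[O:6].CO[C:8]#[CH:4]>>CO[c:8]1[o:5][c:9](C)[c:3](-c2ncco2)[c:1](=[O:6])[cH:4]1`

One class holds both reactions shown: taken from left to right as drawn, either one is a [4+2] cycloaddition of an alpha-oxoketene with an alkyne to a 4H-pyran-4-one.

Same in both reactions: the alkyne on the left-hand side, with a methoxy group on C8 and a hydrogen on C4, and the frame of its partner there, where the acetyl carbon C9 carries O5 and a methyl group, C9 is bonded to C3, and C3 is double-bonded to the ketene carbon C1, which carries O6. The right-hand side of each is a single molecule with a six-membered ring. Its ring runs O5, C8, C4, C1, C3, C9 and back to O5, with O6 as the carbonyl oxygen on C1.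

Two bonds form, in the 3-pyridyl member and the oxazol-2-yl member alike: O5-C8 and C1-C4. No link between two atoms is gone on the right. O5-C9 drops to a single bond, C3-C1 drops to a single bond, C9-C3 rises to a double bond, and C8-C4, a triple bond on the left, is a double bond on the right.

The one group changed is the group on C3. In the 3-pyridyl member it is the 3-pyridyl group, a pyridine ring; in the oxazol-2-yl member it is the oxazol-2-yl group, an oxazole ring bonded through the carbon between its ring nitrogen and ring oxygen. On both sides the group stands on C3, an atom whose bonds to C9 and C1 change, and next to C1, which carries one of the new bonds. On the right, C3 is a ring atom between C9 and C1.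

Structures are not part of the comparison: reactants and products are those optimised at B3LYP-D3(BJ)/def2-SVP for both levels; both reaction energies are defined alike: the difference between the separate, relaxed molecules of the two sides, with the left-hand side subtracted; neither the kind of energy nor the medium changes: each number is an electronic reaction energy in the gas phase; two reaction energies within 1.0 kcal/mol of each other are too close to call; otherwise the more negative one is named as the lower.

At M06-2X/def2-TZVP the 3-pyridyl member shows a reaction energy of -71.7 kcal/mol, the oxazol-2-yl member one of -70.4 kcal/mol; the 3-pyridyl member's reaction energy is the lower of the two, by 1.3 kcal/mol.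

At ωB97M-V/def2-TZVP the reaction energy of the 3-pyridyl member is -73.0 kcal/mol and that of the oxazol-2-yl member -71.1 kcal/mol; the 3-pyridyl member's reaction energy is the lower of the two, by 1.9 kcal/mol.

The difference, the oxazol-2-yl member's reaction energy less the 3-pyridyl member's, is itself a reaction energy: that of a formal exchange, the oxazol-2-yl member's reaction run forwards and the 3-pyridyl member's run backwards.

As the level changes, the 3-pyridyl member's reaction energy shifts by -1.3 kcal/mol, the oxazol-2-yl member's by -0.7 kcal/mol; the difference reads +1.3 kcal/mol at M06-2X/def2-TZVP and +1.9 kcal/mol at ωB97M-V/def2-TZVP and so changes by 0.6 kcal/mol.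

The count for this class covers 335 pairs built from 231 reactions: the median shift of a reaction energy is 0.5 kcal/mol in size, the median change of a difference 0.3 kcal/mol; eight in ten differences change by 0.6 kcal/mol or less; of 215 pairs with a lower member at M06-2X/def2-TZVP, that member is still the lower at ωB97M-V/def2-TZVP in 203, the other one in none, and the call is too close in 12; this pair is one of the pairs counted for the class.

In the case of one more pair from this class, the difference at M06-2X/def2-TZVP serves as the estimate at ωB97M-V/def2-TZVP, to within 0.6 kcal/mol eight times out of ten; the ranking is kept in 203 of 215 ranked pairs; one reaction energy alone shifts by 0.5 kcal/mol in the median, more than the 0.3 kcal/mol of a difference but short of double; what is measured is the change of level, not the error of either level.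

The rule, applied to this pair, misses by 0.6 kcal/mol, within the 0.6 kcal/mol allowed; at M06-2X/def2-TZVP as at ωB97M-V/def2-TZVP, the lower reaction energy belongs to the 3-pyridyl member.

How often such an estimate holds was counted on some computed cases of the class; for further cases it may hold less often.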